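`CC[C@@]1(C)C[C@:3]2(C)[N:1]=[CH:4][C@H:2]1[N:9]=[N:8]2`

C3-N8, N9-C2, C3-N1, N8-N9, C2-C4 and C4-N1 are the bonds at issue in `CC[C@@]1(C)C[C@:3]2(C)[N:1]=[CH:4][C@H:2]1[N:9]=[N:8]2>>CC[C@@]1(C)C[C:3](C)=[N:1][CH:4]=[CH:2]1.[N:9]#[N:8]`. Which of them break? C3-N8 and N9-C2 break, and no bond forms between atoms that were apart, so one molecule becomes two.

What does the reactant look like around these bonds? C3 and C2 are the bridgeheads of a bicycle, joined by three bridges of two atoms each: N1 and C4; N8 and N9; and a methylene group with the carbon that bears the methyl and ethyl groups. Any two of these bridges close a six-membered ring. C3 carries a methyl group of its own, and C2 carries a hydrogen. N1 and C4 share a double bond, and so do N8 and N9.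

What becomes of the nitrogen bridge? Once C3-N8 and N9-C2 are broken, N8 and N9 leave as a separate molecule of nitrogen, and N8-N9 rises to a triple bond.

What remains of the bicycle? The other two bridges remain and make up one six-membered ring: C3, N1, C4, C2, the carbon with the methyl and ethyl groups, and the methylene group. Within this ring, C3-N1 rises to a double bond, C4-N1 drops to a single bond and C2-C4 rises to a double bond. The product ring therefore carries two double bonds, linked through N1 and C4. C3 and C2 are stereocentres as drawn in the reactant and are none in the product, whereas the carbon with the methyl and ethyl groups stays one.

How high is the saddle point between this bicycle and its two products?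

No structure was relaxed in a solvent: each number there rests on single points at the gas-phase geometries and is set against the gas phase; energies are electronic, at B3LYP-D3(BJ)/def2-SVP, the barrier counted from the minimum at the reactant end of the path; 0.5 kcal/mol or less counts as about the same.

The calculation gives this loss of nitrogen a barrier of 7.8 kcal/mol in the gas phase.

For acetonitrile, the conductor-like model raises the barrier by 1.8 kcal/mol; SMD raises it by 2.1 kcal/mol.

For toluene, the conductor-like model raises the barrier by 1.0 kcal/mol; SMD raises it by 0.9 kcal/mol.

Acetonitrile leaves the barrier 0.8 kcal/mol above where toluene leaves it, both in the conductor-like model.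

Charges are IAO charges.

The labelled atoms are the bridgeheads C2 and C3, the ring atoms N1 and C4, and the departing nitrogen atoms N8 and N9; at them C3-N8 and N9-C2 break, C3-N1 and C2-C4 rise to double bonds, N8-N9 rises to a triple bond and C4-N1 drops to a single bond.

At the transition state the labelled atoms bear about as much charge, signs aside, as at the reactant end of the path.

Take 100 steps computed alike whose labelled atoms bear about as much charge, signs aside, at the transition state: acetonitrile in the conductor-like model lowers the barrier in 51 of them, leaves it about the same in 33 and raises it in 16; this step is among the 16 with the higher barrier; in SMD acetonitrile raises this step's barrier.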